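Looking at `[H]/N=[CH:3]/[CH2:8][NH2:1].[H]/[N:7]=[CH:6]/NC>>[NH:1]=[CH2:8].[H]/N=[CH:3]/[CH:6](NC)[NH2:7]`, which bonds have to change, and what can I say about the barrier?

C6-C3 and N7-H1 form, and those are the two new bonds. C8-C3 and N1-H1 break, and those are the two bonds lost. The steps of its class are taken from two public data sets and computed anew: those in which the same pattern of bonds between the same elements forms, breaks and changes in order.

Start with the reactant that has the two-carbon chain, `[H]/N=[CH:3]/[CH2:8][NH2:1]`. C3 is an imine carbon: it bears one hydrogen and a double bond to an unlabelled nitrogen with a hydrogen of its own. C3 is also joined to C8, a methylene carbon with two hydrogens. C8 in turn bears the amino nitrogen N1, and N1 has H1 and one other hydrogen.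

The other reactant, `[H]/[N:7]=[CH:6]/NC`, is built around one carbon, C6. C6 bears one hydrogen, a double bond to N7, and a single bond to a nitrogen that has a methyl group and a hydrogen. N7 bears one hydrogen. Neither reactant has a formal charge as drawn.

In the step, H1 passes from N1 to N7, and C3 exchanges C8 for C6 as its bonding partner. At the saddle point the reacting atoms form a ring of six atoms: N1, C8, C3, C6, N7 and H1. In the same step C8-N1 rises to a double bond and C6-N7 drops to a single bond.

Two molecules come out. One is `[CH2:8]=[NH:1]`, with the new double bond between C8 and N1. The other is `[H]/N=[CH:3]/[CH:6](NC)[NH2:7]`: C6 now bears C3, a nitrogen N7 with two hydrogens, the methylamino nitrogen and its one hydrogen, and C3 remains an imine carbon.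

Electronic energies in the gas phase, barriers from the separated molecules; both levels on geometries from B3LYP-D3(BJ)/def2-SVP. From M06-2X/def2-TZVP to ωB97M-V/def2-TZVP this step's barrier goes from 66.1 kcal/mol to 67.7 kcal/mol: by +1.6 kcal/mol. Eight of ten of the 88 steps of its class computed alike show a move between +0.4 kcal/mol and +2.6 kcal/mol, with a median of +1.9 kcal/mol: this step lies inside that span. In eight of ten or more of these steps the class's median, added to the barrier at M06-2X/def2-TZVP, gave the barrier at ωB97M-V/def2-TZVP to within 1.5 kcal/mol: on a next step of the class computed alike allow for that much. For this step too the sum came within the allowance: 68.0 kcal/mol, 0.3 kcal/mol from its barrier at ωB97M-V/def2-TZVP; taken as it is, the barrier at M06-2X/def2-TZVP misses that at ωB97M-V/def2-TZVP by 1.6 kcal/mol; this step is one of the 88 steps counted.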